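The bonds to make and break stand in this reaction: `CC(=O)[C:2]1=[CH:13][CH2:11][CH2:3][CH:7]=[C:12]1C.N#C/[CH:8]=[CH:1]/C#N>>CC(=O)[c:2]1[cH:13][cH:11][cH:3][cH:7][c:12]1C.N#C[CH2:8][CH2:1]C#N`. The step drawn here, read from left to right, is a transfer of two hydrogens from a dihydroarene to an alkene, drawn as one step. You have to make H11-C8 and H3-C1, and you have to break H11-C11 and C3-H3. What carries those hydrogens at the start? The first molecule is a six-membered carbon ring, and you can read it as C2, C13, C11, C3, C7, C12. It has double bonds at C2-C13 and C7-C12. C11 and C3 are neighbouring methylene carbons of the ring, each with two hydrogens: H11 is one of the pair on C11, and H3 is one of the pair on C3. What sits on the other ring atoms? C2 bears an acetyl group, C12 bears a methyl group, and C13 and C7 each bear one hydrogen. Now the second molecule, the alkene. Its double bond is C8-C1, each of these carbons bears one hydrogen and one cyano group, and the two cyano groups stand trans as drawn. What becomes of C8-C1? It drops to a single bond, and C8 and C1 now each bear two hydrogens and a cyano group. What is new in the ring? It is now a benzene ring: C11-C3, C11-C13, C3-C7 and C2-C12 each gain double-bond character, C2-C13 and C7-C12 are now bonds of that benzene ring, and C11 and C3 each bear one hydrogen. In this class two molecules meet at the saddle point; its barriers here are measured from the separated molecules, at B3LYP-D3(BJ)/def2-SVP, on that level's own geometries and harmonic frequencies, each gas ideal at 1 atm, 298.15 K. From electronic to Gibbs free energy a barrier adds three changes: zero-point energy, thermal enthalpy, and entropy times minus the temperature. On this step a correction of +8.9 kcal/mol links the electronic barrier, 19.6 kcal/mol, to the barrier in free energy, 28.5 kcal/mol. The entropy term alone comes to +12.4 kcal/mol: at the saddle point two molecules move as one unit, and free motion has turned into vibration. Four in five of 50 counted steps of the class show a correction from +8.4 kcal/mol to +9.8 kcal/mol, median +8.7 kcal/mol; this step's correction lies inside that range. With 8.7 kcal/mol added, the electronic barrier met the barrier in free energy within 1.1 kcal/mol in at least four of five counted steps; the same serves for a further step of the class. 19.6 kcal/mol plus 8.7 kcal/mol makes 28.3 kcal/mol; computed: 28.5 kcal/mol; the gap, 0.2 kcal/mol, lies inside the margin.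

How often such an estimate holds was counted on some computed cases of the class; for further cases it may hold less often.

B3LYP-D3(BJ)/def2-SVP puts this step's electronic barrier too low: on the same geometries ωB97M-V/def2-TZVP gives 31.0 kcal/mol.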